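`O=C1CC[N+:3](=[CH2:2])[N-:7]1.C=CC[CH:4]=[CH2:1]`

The bonds to make are C2-C1 and N7-C4, in the reaction `O=C1CC[N+:3](=[CH2:2])[N-:7]1.C=CC[CH:4]=[CH2:1]>>C=CC[C@@H:4]1[N:7]2C(=O)CC[N:3]2[CH2:2][CH2:1]1`. Nothing is broken outright: C2-N3 drops to a single bond, and C1-C4 drops to a single bond.

The step drawn here, read from left to right, is a 1,3-dipolar cycloaddition of an azomethine imine to an alkene.

Take the left-hand partner, `[CH2:2]=[N+:3]1CCC(=O)[N-:7]1`, the way anyone at the bench reads a drawing. Its ring has five atoms: a carbonyl carbon, two methylene carbons and two nitrogens. N3 carries the formal plus charge and the exocyclic methylene carbon C2. N7 carries the formal minus charge and is bonded to the carbonyl carbon. The other partner, `C=CC[CH:4]=[CH2:1]`, has two terminal alkenes joined through one methylene carbon, and one of these alkenes takes part: C1 is its terminal carbon, and C4 carries the allyl group.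

In the drawn product, `C=CC[C@H:4]1[CH2:1][CH2:2][N:3]2CCC(=O)[N:7]12`, two five-membered rings share one nitrogen-nitrogen bond. The left-hand partner brings three atoms to the new ring, N3, C2 and N7, and the alkene brings two, C1 and C4. The new ring runs N3, C2, C1, C4, N7 and back to N3. Both formal charges are gone as drawn, the carbonyl group keeps its place, and C4 is now a stereocentre that still bears the allyl group with its untouched alkene.

The transition state on this path has the endo shape. The path runs in one stage. The numbers need their ground rules: energies are given in electronic energy at B3LYP-D3(BJ)/def2-SVP in the gas phase and a barrier is counted from the complex of the two partners, unless something else is named. For the bonds, bond orders are Wiberg bond orders in the IAO basis and charges are IAO charges.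

Where along the path does the transition state lie? 42% of the stretch of the path in which the bonds change lies before the transition state. The atoms to watch there are C2 with C1, and N7 with C4. 42% of the way along the stretch of the path in which the bonds change, the electronic energy at B3LYP-D3(BJ)/def2-SVP in the gas phase lies 12.5 kcal/mol above the complex of the two partners; C2-C1 measures 2.13 Å (bond order 0.42), N7-C4 measures 2.36 Å (0.26).

How high is the climb to that point? The calculation gives a barrier of 12.5 kcal/mol at B3LYP-D3(BJ)/def2-SVP in the gas phase, in electronic energy, above the complex of the two partners, next to a barrier of 15.8 kcal/mol at ωB97M-V/def2-TZVP//B3LYP-D3(BJ)/def2-SVP in the gas phase, in electronic energy, above the complex of the two partners.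

How far have the two forming bonds come at the transition state? Early or late is judged here by the bond orders: on average the two forming bonds have come 34% of their way at the transition state (early under 40%, late over 60%), which makes it early; the place on the way, in per cent of the stretch, is a second measure.

Then C2-C1 and N7-C4 are the bonds to read again. 99% of the way along the stretch of the path in which the bonds change, the electronic energy at B3LYP-D3(BJ)/def2-SVP in the gas phase lies 22.2 kcal/mol below the complex of the two partners; C2-C1 measures 1.55 Å (bond order 0.98), N7-C4 measures 1.59 Å (0.89). From the point at 99% of that stretch the energy has 14.1 kcal/mol yet to fall to the minimum at the product end of the path. The step comes out with a -36.3 kcal/mol reaction energy at B3LYP-D3(BJ)/def2-SVP in the gas phase, in electronic energy, between the minima at the two ends of the path.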